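A: The forecaster could see the structures, the bonds that change, the level and the medium; it could see no number of the calculation. This is the step it saw: `c1ccc(O[C@H](CC2CN(C2)[C:4]([O:3][C:7](C)(C)[CH3:5])=[O:6])c2cc(c(Cl)cc2)F)cc1>>C[C:7](C)=[CH2:5].C1C(CN1[C:4](=[O:3])[OH:6])C[C@H](c1ccc(Cl)c(F)c1)Oc1ccccc1`.

B: What does the drawing give?

A: In kind, the step is a loss of isobutene from a tert-butyl carbamate.

A: O3 joins C7 of the tert-butyl group to the carbonyl carbon C4, and O6 is the carbonyl oxygen. H5 sits on C5, a methyl carbon of that tert-butyl group. As drawn, O6-H5 forms, while C7-O3 and C5-H5 break. C4-O6 becomes a single bond, O3-C4 becomes a double bond, and C7-C5 rises to a double bond. The carbamate nitrogen belongs to a four-membered ring.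

B: What did the forecaster make of C7?

A: The forecaster reasoned that the two remaining methyl groups on C7 would stabilise a developing cationic charge. It expected C7-O3 to be greatly stretched. It pictured the transition state as a tight ion pair, with a tert-butyl cation-like fragment on a carbamate-like anion.

B: And the barrier?

A: The forecaster argued that nothing in the gas phase would support that charge separation. It expected the ring nitrogen to make O6 more basic and to lower the barrier slightly. It thought the four-membered ring might weaken that donation a little. The forecaster assumed the remote aryl and phenoxy groups would have almost no influence. It expected a purely electronic barrier to sit above a typical thermal activation energy, with no zero-point softening.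

B: Where should H5 stand?

A: The forecaster reasoned that a strongly basic O6 and a C5 acidified by the cationic centre would put H5 roughly central in its transfer.

B: Now the calculation. How high is the step?

A: Barriers start from the path's first minimum, in gas-phase electronic energy. Behind structures and energies stands OrbMol v2, which is a neural network potential. The potential imitates ωB97M-V/def2-TZVPD. Every electronic energy holds a correction from a small network taught on related steps at the potential's target DFT level. The step comes out with a barrier of 43.3 kcal/mol. The blind guess of 41.0 kcal/mol for the barrier came out 2.3 kcal/mol too low. The path began from a single initial conformer.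

B: And the two sides of the step?

A: They differ by an energy change of 11.0 kcal/mol between the minima at either end, where the products remain together as one complex.

B: What about the bonds around C4 and the isobutene part?

A: The Wiberg bond orders are those of GFN2-xTB. Around C4 the calculation returns a bond order of 1.33 for C4-O6 at the saddle and a bond order of 1.41 for O3-C4. The isobutene part carries a bond order of 1.36 for C7-C5.

B: And the carbon side of the transfer?

A: The optimised structures have C5-H5 of length 1.09 Å at the path's start and C5-H5 at 1.28 Å at the saddle point, with a bond order of 0.52 for C5-H5.

B: The carbon-oxygen bond?

A: Here the computation yields a bond order of 0.25 for C7-O3. The optimised structures give a C7-O3 separation of 1.46 Å at the reactant end of the path and C7-O3 at 2.12 Å in the transition state. The forecast of 2.45 Å for C7-O3 came out 0.33 Å too long.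

B: And the oxygen side of the transfer?

A: That bond shows a bond order of 0.31 for O6-H5. Its lengths are O6-H5 at 0.98 Å at the product end of the path and O6-H5 at 1.36 Å at the saddle. The guess of 1.30 Å for O6-H5 was 0.06 Å too short. Electronic energies include no zero-point energy, while a hydrogen moves in this step.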